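How high is the barrier of this step in each of two kinds of calculation, and what do I allow for on a next step of its kind?

Let us start from the groups on the reacting atoms, with the step as drawn: `CC[C:3](C)=[N+:6]=[N-:1].CS[CH:5]=[CH2:2]>>CC[C@:3]1(C)[N:6]=[N:1][C@@H:5](SC)[CH2:2]1`. As drawn, from left to right, this step is a 1,3-dipolar cycloaddition of a diazo compound to an alkene.

The diazo compound holds a chain of three atoms: C3, N6 and N1. C3 is the diazo carbon. It carries a methyl group and an ethyl group, and it is doubly bonded to N6. N6 bears a formal positive charge and is doubly bonded in turn to N1, the end of the chain, which bears a formal negative charge.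

The alkene is methyl vinyl sulfide, and its double bond joins C2 and C5. C2 is a methylene end with two hydrogens. C5 carries one hydrogen and the methylthio group, attached through sulfur. The sulfur therefore stands on the alkene carbon that meets N1, and the methylene end is the carbon that meets the diazo carbon.

Now the bonds. C3-C2 forms, and N1-C5 forms as the second new bond. C3-N6 drops to a single bond, and C2-C5 drops to a single bond.

These two new bonds close a five-membered ring, and the formal charges on N6 and N1 are gone. C3 now bears the methyl group, the ethyl group, N6 and C2. C5 now bears its hydrogen, the methylthio group, N1 and C2, and both carbons are drawn as stereocentres.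

Barriers from the separated molecules, in electronic energy, in the gas phase, on geometries optimised at B3LYP-D3(BJ)/def2-SVP. At B3LYP/def2-SVP this step's barrier is 15.5 kcal/mol, at B3LYP-D3(BJ)/def2-SVP 7.0 kcal/mol: a move by -8.5 kcal/mol. For that change the class's median is -8.4 kcal/mol over 633 steps computed alike; eight of ten lie between -10.2 kcal/mol and -6.8 kcal/mol; this step lies inside that span. In eight of ten or more of these steps the class's median, added to the barrier at B3LYP/def2-SVP, gave the barrier at B3LYP-D3(BJ)/def2-SVP to within 1.8 kcal/mol: on a next step of the class computed alike allow for that much. Held against this step: the sum, 7.1 kcal/mol, lies 0.1 kcal/mol from the barrier at B3LYP-D3(BJ)/def2-SVP, 7.0 kcal/mol: inside the allowance.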